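The forecaster thought first of an insertion: it pictured the enamine double bond wedging itself into the bond between the alkyne carbon and the carbonyl carbon of the ynone. For my own reference, the reactants are `C/[CH:1]=[CH:9]\N` and `C#[C:7][C:8](C)=O`, and the product is `C#[C:7][CH:1](C)[CH:9](N)[C:8](C)=O`. Reading the drawings only: C8-C9 forms, C7-C1 forms, C8-C7 breaks, and C9-C1 drops to a single bond. The four reacting atoms make a ring of four at the transition state.

On the barrier, the forecaster reasoned that a four-centre rearrangement should be geometrically awkward and poorly set up in orbital terms. It thought that the push from the amino nitrogen and the pull from the carbonyl group would take a good deal off the cost. The forecaster argued that breaking a strong bond to an alkyne carbon in the same event would keep the barrier high all the same.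

On the position, the forecaster expected the product to lie below the reactants, since a double bond and a single bond would be traded for two new single bonds. It reasoned that this should pull the transition state toward the reactant side. The forecaster judged that the acyl bond would have to give way substantially before the acetyl group could reach C9, and it concluded that the transition state would be central. The forecaster expected C7-C1 to be still long there, and it pictured C8-C7 as already stretched.

The RGD1 data set reports no path followed from this saddle point at a DFT level; it assigned the saddle point to this reaction with a trained classifier. The saddle point and the energies are the set's: electronic energies at B3LYP-D3/TZVP in the gas phase, each side as the set optimised it, each molecule on its own. Ours, at B3LYP-D3(BJ)/def2-SVP on the set's geometries, are the bond orders (Wiberg, IAO basis) and the IAO charges.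

Geometry of the four-membered ring comes next in these notes. The optimised saddle point has a C7-C1 distance of 1.99 Å at the transition state. On that forming bond, the forecast of 2.10 Å for C7-C1 came out 0.11 Å too long, which counts as a hit. The bond that breaks shows up with a C8-C7 distance of 1.64 Å. The forecast of 2.02 Å for C8-C7 came out 0.38 Å too long. The other new bond appears with a C8-C9 distance of 1.71 Å and a bond order of 0.68 for C8-C9.

How far has each bond come in bond order? For the acyl end, C8-C9 has made 73% of its change in bond order. For the other two bonds, C7-C1 has made 37% of its change in bond order, and C8-C7 has made 30% of its change in bond order. Averaged over the set, the three forming and breaking bonds have made 46% of their change in bond order on average. Regarding where the saddle point sits, the blind forecast that the transition state would be central holds: the saddle point is central.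

Now the energies. The data set has a reaction energy of -20.7 kcal/mol. For the back reaction it has a reverse barrier of 78.1 kcal/mol above the product. The forward climb comes out as a barrier of 57.4 kcal/mol above the separate reactants. As to that height, the blind forecast of 34.0 kcal/mol for the barrier came out 23.4 kcal/mol too low.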